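How high is the barrier of the step `CC(C)C[C:8]([CH2:6][B:2](C)C)=[O:4]>>CC(C)C[C:8](=[CH2:6])[O:4][B:2](C)C`, where does it stand among the steps of its class, and what allowance does it give for a next step of that class?

C8 is a carbonyl carbon: it carries O4 by a double bond, an isobutyl group on one side and the methylene carbon C6 on the other. C6 bears two hydrogens and, besides C8, the boron atom B2. B2 carries two methyl groups, and its third bond goes to C6, so the boron is three-coordinate and the reactant is a ketone with a dimethylboryl group on its alpha carbon. O4 has C8 as its one bonded neighbour. As drawn, from left to right, this step is a 1,3-shift of boron from carbon to oxygen in an alpha-boryl ketone.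

One molecule stands on each side of the arrow, and the two are isomers. Four bonds change among the four labelled atoms. The one new bond is B2-O4, which forms between the boron and the carbonyl oxygen. B2-C6 breaks. C6-C8 rises to a double bond, and C8-O4 drops to a single bond. The product `[CH2:6]=[C:8](CC(C)C)[O:4][B:2](C)C` is a boron enolate: C6 is now a terminal methylene end, C8 is an alkene carbon bearing O4 and the isobutyl group, and O4 links C8 to B2, which keeps its two methyl groups. C6 carries its two hydrogens on both sides of the arrow, and no bond to hydrogen changes. The isobutyl group is joined to C8 through its own methylene carbon, and its branching carbon bears two methyl groups; none of its bonds changes either.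

Electronic energies in the gas phase, barriers from the reactant at its lowest located minimum; both levels on geometries from B3LYP-D3(BJ)/def2-SVP. From B3LYP-D3(BJ)/def2-SVP to ωB97M-V/def2-TZVP this step's barrier goes from 10.9 kcal/mol to 9.1 kcal/mol: by -1.8 kcal/mol. Of its class 41 steps are computed alike: for them that move has a median of -1.8 kcal/mol, and eight of ten lie between -2.7 kcal/mol and -0.8 kcal/mol: this step lies inside that span. The barrier at B3LYP-D3(BJ)/def2-SVP with the class's median added came within 1.0 kcal/mol of the barrier at ωB97M-V/def2-TZVP in eight of ten or more of these steps: allow for as much on a next step of the class. For this step too the sum came within the allowance: 9.1 kcal/mol, 0.0 kcal/mol from its barrier at ωB97M-V/def2-TZVP; without the median added the miss is 1.8 kcal/mol; this step is one of the 41 steps counted.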